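The question asks which bonds are made and broken in `CC(=O)[CH2:8][C@H:6](c1ccccc1)[O:1][C:5](C)=[O:9]>>CC(=O)/[CH:8]=[CH:6]\c1ccccc1.C[C:5](=[O:1])[OH:9]`, and where the barrier of this step stands among the steps of its class.

As drawn, from left to right, this step is an ester pyrolysis (syn elimination of an acid from a carboxylic or carbonic ester).

The bond to be made is H8-O9, and the bonds to be broken are H8-C8 and C6-O1. Three further bonds change their order: C8-C6 rises to a double bond, O1-C5 rises to a double bond, and C5-O9 drops to a single bond. The reactant is an acetate ester of a secondary benzylic alcohol that also holds a ketone. C6 is its one tetrahedral stereocentre and bears a hydrogen, the phenyl ring, the ester oxygen O1 and the neighbouring carbon C8. C8 is a methylene carbon: it bears H8, a second hydrogen and the acetyl group of the ketone. In the ester group, C5 bears a methyl group, the carbonyl oxygen O9 and O1. The ketone carbonyl and the phenyl ring stand outside the bonds that change. At the saddle point the reacting atoms form a ring of six atoms, running from C8 through H8, O9, C5, O1 and C6 back to C8. Two molecules result. The enone has a new double bond between C8 and C6, each of which now bears one hydrogen, with the acetyl group on C8 and the phenyl ring on C6 drawn on the same side of that bond. The other product is acetic acid, with the former H8 on O9 and O1 as its carbonyl oxygen.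

Geometries from B3LYP-D3(BJ)/def2-SVP; on them electronic energies in the gas phase, barriers from the reactant at its lowest located minimum.

+0.8 kcal/mol: by so much this step's barrier moves from B3LYP/def2-SVP, 39.4 kcal/mol, to B3LYP-D3(BJ)/def2-SVP, 40.2 kcal/mol.

The class's own record, 151 steps computed alike: a median move of -0.2 kcal/mol, eight of ten from -1.1 kcal/mol to +0.7 kcal/mol: this step lies over the upper end of that span.

Between B3LYP/def2-SVP and B3LYP-D3(BJ)/def2-SVP the class's median move is small, -0.2 kcal/mol: on a next step of this class computed alike it is the allowance that counts: 0.9 kcal/mol around the barrier at B3LYP/def2-SVP with the median added, as in eight of ten or more of these steps.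

For this step the sum did not come within the allowance: 39.2 kcal/mol, 1.0 kcal/mol from its barrier at B3LYP-D3(BJ)/def2-SVP; with nothing added the two barriers lie 0.8 kcal/mol apart; this step is itself among the 151 steps counted.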